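The bonds to be made and broken can be read from the reaction `C[C@@H:7]1[CH:4]=[C:5](Cl)[CH2:8][C:3]1=[O:2]>>C/[CH:7]=[CH:4]\[C:5](Cl)=[CH2:8].[C-:3]#[O+:2]`. C7-C3 breaks and C8-C3 breaks, and no bond forms between atoms that were unbonded in the reactant. C7-C4 rises to a double bond, C5-C8 rises to a double bond, and C4-C5 drops to a single bond. C3-O2 is a double bond in the ketone as drawn and a triple bond in carbon monoxide as drawn.

The reactant is a five-membered ring, and going round it one meets C3, C7, C4, C5 and C8. C3 is the ketone carbon and carries O2. Its two ring neighbours are saturated: C7 bears a methyl group and one hydrogen, and C8 is a methylene carbon. The ring double bond joins C4 and C5 and lies across the ring from C3. C4 bears one hydrogen and C5 bears the chlorine.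

Take C3 and O2 out of the ring and a chain of four carbons remains, running C7, C4, C5, C8. This chain is the diene `[CH2:8]=[C:5](Cl)/[CH:4]=[CH:7]\C`, and carbon monoxide `[C-]#[O+]` is the second product, so one molecule becomes two. The chlorine stays on C5 and the methyl group stays on C7. No bond to hydrogen is among those that change. C7 is a stereocentre in the ketone and an alkene carbon in the diene, where the methyl group and C5 stand on the same side of the double bond as drawn. C8 ends as the methylene terminus of the diene.

How high is the saddle point that separates this ketone from the two products? Each number in a solvent rests on single points at the gas-phase geometries, in electronic energy at B3LYP-D3(BJ)/def2-SVP, and is set against the gas phase; the barrier is counted from the minimum at the reactant end of the path; up to 0.5 kcal/mol counts as about the same. For the loss of carbon monoxide from the ring, the calculation finds a barrier of 56.0 kcal/mol in the gas phase. For acetonitrile, the conductor-like model raises the barrier by 1.7 kcal/mol; SMD raises it by 3.2 kcal/mol. For toluene, the conductor-like model raises the barrier by 1.0 kcal/mol; SMD raises it by 2.5 kcal/mol. Of the two solvents in the conductor-like model, acetonitrile gives the higher barrier, by 0.7 kcal/mol. Charges are IAO charges. The labelled atoms are, as drawn, the five ring carbons C3, C4, C5, C7 and C8 and the ketone oxygen O2, and at them C7-C3 and C8-C3 break, C7-C4 and C5-C8 rise to double bonds, C4-C5 drops to a single bond, and C3-O2 goes from double to triple. Signs aside, the labelled atoms bear 0.41 e less charge at the transition state than at the reactant end of the path. Of every 100 steps computed alike whose labelled atoms bear over 0.10 e less charge, signs aside, at the transition state, acetonitrile in the conductor-like model lowers the barrier in 31, leaves it about the same in 36 and raises it in 33: this step is one of the 33 with the higher barrier; in SMD acetonitrile raises this step's barrier.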